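I start with the drawing: `COC(=O)[C:2]#[N+:6][N-:8]C.C[C:7]#[C:9]c1ccoc1>>COC(=O)[c:2]1[n:6][n:8](C)[c:7](C)[c:9]1-c1ccoc1`. C2 carries the ester group. N8 carries a methyl group, and N6 sits between C2 and N8. On the other partner, C7 carries a methyl group and C9 carries the furan ring. Two bonds form, C2-C9 and N8-C7. The product holds a ring of five atoms.

The step drawn here, read from left to right, is a 1,3-dipolar cycloaddition of a nitrile imine to an alkyne.

What height comes from the structures alone? The forecaster reasoned that the ester group would pull electron density from the dipole. It expected the internal alkyne to react more slowly than a terminal one because both ends must bend back. It thought the ester group would add a small twist penalty. So it expected a barrier somewhat above those of the most reactive pairs.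

And the energy released? The forecaster reasoned that two pi bonds would give way to two sigma bonds. It expected the high-energy dipole to release a great deal of energy as the new ring formed. It also expected conjugation with the furan ring and the ester group to push that release beyond that of alkene cycloadditions.

Now I fix the count: unless something else is named, barriers are counted from the separated molecules and given in electronic energy, in the gas phase, at ωB97M-V/def2-TZVP//B3LYP-D3(BJ)/def2-SVP. The calculation places the saddle point at a barrier of 10.4 kcal/mol above the separated molecules, in electronic energy at ωB97M-V/def2-TZVP//B3LYP-D3(BJ)/def2-SVP in the gas phase. The blind forecast of 13.0 kcal/mol for the barrier in electronic energy above the separated molecules at ωB97M-V/def2-TZVP//B3LYP-D3(BJ)/def2-SVP in the gas phase turned out 2.6 kcal/mol too high.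

I move through the kinds of energy. Zero-point energy comes in with a barrier of 11.0 kcal/mol above the separated molecules, in electronic energy with zero-point energy at ωB97M-V/def2-TZVP//B3LYP-D3(BJ)/def2-SVP in the gas phase. At B3LYP-D3(BJ)/def2-SVP in the gas phase, electronic energy with zero-point energy in place of electronic energy moves the barrier, counted from the separated molecules, by 0.6 kcal/mol: the two values count as about the same.

The enthalpy of activation is the heat content of the saddle point minus that of the starting molecules, with zero-point and thermal energy included. Here I write down a barrier of 10.6 kcal/mol above the separated molecules, in enthalpy at ωB97M-V/def2-TZVP//B3LYP-D3(BJ)/def2-SVP in the gas phase.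

Free energy is next, and I note a barrier of 24.6 kcal/mol above the separated molecules, in free energy (harmonic, 1 atm) at ωB97M-V/def2-TZVP//B3LYP-D3(BJ)/def2-SVP in the gas phase. At B3LYP-D3(BJ)/def2-SVP in the gas phase, free energy (harmonic, 1 atm) in place of electronic energy raises the barrier, counted from the separated molecules, by 14.2 kcal/mol. The treatment of low modes brings a barrier of 25.2 kcal/mol above the separated molecules, in free energy (low modes after Grimme, 1 atm) at ωB97M-V/def2-TZVP//B3LYP-D3(BJ)/def2-SVP in the gas phase. I change the standard state and get a barrier of 22.7 kcal/mol above the separated molecules, in free energy (harmonic, 1 M) at ωB97M-V/def2-TZVP//B3LYP-D3(BJ)/def2-SVP in the gas phase. With the low modes treated, that standard state gives a barrier of 23.3 kcal/mol above the separated molecules, in free energy (low modes after Grimme, 1 M) at ωB97M-V/def2-TZVP//B3LYP-D3(BJ)/def2-SVP in the gas phase.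

Now the zero of the count. The two partners also form a complex. From there I count a barrier of 19.4 kcal/mol above the complex of the two partners, in electronic energy at ωB97M-V/def2-TZVP//B3LYP-D3(BJ)/def2-SVP in the gas phase. The same start gives a barrier of 19.7 kcal/mol above the complex of the two partners, in free energy (low modes after Grimme, 1 atm) at ωB97M-V/def2-TZVP//B3LYP-D3(BJ)/def2-SVP in the gas phase.

How far apart do the two zeros lie? Counted from the complex of the two partners the barrier in electronic energy at B3LYP-D3(BJ)/def2-SVP in the gas phase is 12.2 kcal/mol higher than counted from the separated molecules. The depth of the complex is no sharp number here: in a double-zeta basis close partners borrow each other's basis functions, and that lowers both the complex and the transition state by a few kcal/mol against the separated molecules.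

Now I follow the step to its end. The step has a -102.1 kcal/mol reaction energy between the minima at the two ends of the path, in electronic energy at ωB97M-V/def2-TZVP//B3LYP-D3(BJ)/def2-SVP in the gas phase. It also has a -96.2 kcal/mol reaction energy between the minima at the two ends of the path, in electronic energy at B3LYP-D3(BJ)/def2-SVP in the gas phase. It has a -112.6 kcal/mol reaction energy between the separate, relaxed molecules of the two sides, in electronic energy at ωB97M-V/def2-TZVP//B3LYP-D3(BJ)/def2-SVP in the gas phase. The blind forecast of -84.0 kcal/mol for the reaction energy in electronic energy between the separate, relaxed molecules of the two sides at ωB97M-V/def2-TZVP//B3LYP-D3(BJ)/def2-SVP in the gas phase turned out 28.6 kcal/mol too high.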